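`[H]/N=C(\[NH2:4])c1ccc2c(ccn2[CH2:5][C:8](=O)[N:6]2[CH2:2][CH2:10][CH:11]([C:1](c3ccccc3)=[O:9])[CH2:3][CH2:7]2)c1`

A benzoyl group on C11 and an acetamide arm on N6 sit next to the ring that moves in this compound: `[H]/N=C(\[NH2:4])c1ccc2c(ccn2[CH2:5][C:8](=O)[N:6]2[CH2:2][CH2:10][CH:11]([C:1](c3ccccc3)=[O:9])[CH2:3][CH2:7]2)c1`

The moving part is the piperidine ring C7-C3-C11-C10-C2-N6, and N6 is bonded to the carbonyl carbon C8 of the arm. What happens here is a piperidine ring moving out of its chair. Past C8, the methylene C5 leads to the indole nitrogen, and the benzene ring of the indole carries an amidine, which holds H4. On the other side of the piperidine, C1 carries a phenyl ring and the benzoyl oxygen O9. The source of the energies and geometries is a neural network potential, OrbMol v2. A forecast from the drawing alone came before any of the calculation.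

The forecaster began with N6, reasoning that this amide nitrogen was held almost flat because its lone pair was delocalised into C8 and its carbonyl. It then took the familiar cost of moving a cyclohexane chair to a twist-boat as its baseline and set about adjusting it. The flat N6 already flattened the chair at that end and left less torsional strain to gain around the ring bonds to N6, so it judged that both the barrier and the endpoint should come down slightly. It expected the benzoyl group to find a pseudo-equatorial seat in the twist-boat, with C1 rotating away from the hydrogens on C3 and C10 at little cost. The acetamide arm and the indole with its amidine seemed too far away to matter, so it let them ride along. It settled on a barrier just below that of cyclohexane and an endpoint well above the chair.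

Here is the path the calculation traced. In the chair, C1 on C11 is equatorial. A chair stands at the start and a twist-boat at the end. The total of the bond angles around N6 moves from about 360° through 360° at the transition state to about 360°. At the transition state the tilt about C8-N6, counted from flat, comes to about 5°. The potential stands in for ωB97M-V with def2-TZVPD. Now look at the amidine and the benzoyl group, at the far ends of the molecule. In the chair H4···O9 is 2.3 Å, at the transition state 8.8 Å, in the twist-boat 2.3 Å. The guess that the arm and the amidine would simply ride along did not hold on this path. Gas-phase electronic energy is meant, measured from the starting minimum. The ring makes a climb of 10.0 kcal/mol to the saddle point. The barrier is that of a single initial conformer. The forecast of 10.3 kcal/mol for the barrier proved 0.3 kcal/mol too high. The step ends 4.3 kcal/mol above its start, and the twist-boat faces a return barrier of 5.7 kcal/mol. On the end minus the start the forecaster offered 4.6 kcal/mol, which is 0.3 kcal/mol too high. The step ends short of the inverted chair, which was not calculated.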